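`C[C:2](/[N:5]=[CH:3]/C)=[C:7](\C)O`

C7-C3, C7-C2, C2-N5 and C3-N5 are the bonds to be made or rewritten in `C[C:2](/[N:5]=[CH:3]/C)=[C:7](\C)O>>C[C:2]1=[N:5][CH:3](C)[C:7]1(C)O`. In this step, as in every member of its class, a carbon-carbon bond forms, a carbon-nitrogen single bond becomes a double bond, a carbon-carbon double bond becomes a single bond and a carbon-nitrogen double bond becomes a single bond; the members are steps that start from one molecule, all from a public data set and recomputed here. The sorting looks at the changing bonds and at which of them share an atom, at nothing beyond in the molecule; the members hold up to 10 non-hydrogen atoms. The reactant is an open-chain azadiene whose four reacting atoms run in the sequence C7, C2, N5, C3, with a carbon-carbon double bond at one end and a carbon-nitrogen double bond at the other. C7 is an enol carbon and bears a methyl group and a hydroxyl group. C2 bears a methyl group and is joined by a single bond to N5. N5 carries no hydrogen and is bonded only to C2 and C3. C3 bears a methyl group and one hydrogen. Neither structure carries a formal charge, and reactant and product are isomers. C7 and C3, the two ends of the chain, are unbonded in the reactant. C7-C3 forms between them, and a four-membered ring closes. C7-C2 drops to a single bond, C2-N5 rises to a double bond and C3-N5 drops to a single bond. The product is a cyclic imine in which C7 bears methyl and hydroxyl on a saturated ring carbon, and C3 bears methyl and hydrogen on another. The two barriers are taken from the minimum at the reactant end of the path; one level serves throughout, B3LYP-D3(BJ)/def2-SVP in the gas phase, for geometries and harmonic frequencies too; in this class one molecule passes through the saddle point. Vibrations keep half a quantum each even at absolute zero: the zero-point energy; its change on the way to the saddle point goes into the barrier. The electronic barrier of this step, 44.0 kcal/mol, becomes 42.7 kcal/mol with zero-point energy: the correction amounts to -1.3 kcal/mol. -0.9 kcal/mol is the median correction over 190 of the class's steps, and -1.7 kcal/mol to -0.4 kcal/mol holds four in five of them; the step told here lies inside that range. On a further step of the class take 0.9 kcal/mol off the electronic barrier and keep a margin of 0.8 kcal/mol: that held in at least four of five counted steps. On this step the rule predicts 43.1 kcal/mol, the calculation finds 42.7 kcal/mol, 0.4 kcal/mol away, inside the margin.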